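Take the bridged ketone `COC(=O)[C:3]1=[C:2](C(=O)OC)[C@H:4]2CC[C@@H:1]1[C:8]2=[O:9]`. The carbonyl carbon C8 sits on C1 and C4, and it carries O9 as its only other partner. Each of C1 and C4 holds one hydrogen. Next to them stand C3 and C2, joined to each other by a double bond, and each of these two carbons bears an ester group. A chain of two methylene carbons links C1 and C4 on the other side, closing a six-membered ring of C1, C3, C2, C4 and those two methylene carbons, with C8 as a one-carbon bridge across it.

As drawn, the reaction is `COC(=O)[C:3]1=[C:2](C(=O)OC)[C@H:4]2CC[C@@H:1]1[C:8]2=[O:9]>>COC(=O)[C:3]1=[CH:1]CC[CH:4]=[C:2]1C(=O)OC.[C-:8]#[O+:9]`. Reading the two sides, C4-C8 breaks and C1-C8 breaks, and C8 leaves with O9 as carbon monoxide. C4-C2 rises to a double bond, C3-C1 rises to a double bond, C8-O9 rises to a triple bond, and C2-C3 drops to a single bond. The six-membered ring stays, and the ester groups stay on C2 and C3.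

As drawn, from left to right, this step is a cheletropic loss of carbon monoxide from a cyclic ketone to a diene.

How high is the saddle point between these two ends? Does that figure move when the same structures go through other levels of theory? And where does the step end? One saddle point can carry several correct numbers, so the convention comes first. Here, unless something else is named, an energy here is an electronic energy at ωB97M-V/def2-TZVP on geometries from B3LYP-D3(BJ)/def2-SVP in the gas phase and a barrier is counted from the reactant at its lowest located minimum.

For this loss of carbon monoxide, the calculation finds a barrier that comes to 35.8 kcal/mol above the reactant at its lowest located minimum, in electronic energy at ωB97M-V/def2-TZVP//B3LYP-D3(BJ)/def2-SVP in the gas phase.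

The structures can stay as they are while the energy method changes. Keeping the structures of the saddle point and of the minima on both sides as B3LYP-D3(BJ)/def2-SVP gave them, the barrier in electronic energy above the reactant at its lowest located minimum in the gas phase is 32.8 kcal/mol at B3LYP-D3(BJ)/def2-SVP, 30.3 kcal/mol at B3LYP-D3(BJ)/def2-TZVP, 33.4 kcal/mol at M06-2X/6-31G(d), 32.8 kcal/mol at M06-2X/def2-TZVP and 35.8 kcal/mol at ωB97M-V/def2-TZVP.

Each of these can also be set against the level that supplied the geometries. Taking them one at a time, going from B3LYP-D3(BJ)/def2-SVP to B3LYP-D3(BJ)/def2-TZVP//B3LYP-D3(BJ)/def2-SVP, in electronic energy in the gas phase, lowers the barrier, counted from the reactant at its lowest located minimum, by 2.5 kcal/mol. Next, going from B3LYP-D3(BJ)/def2-SVP to M06-2X/6-31G(d)//B3LYP-D3(BJ)/def2-SVP, in electronic energy in the gas phase, moves the barrier, counted from the reactant at its lowest located minimum, by 0.6 kcal/mol: the two values count as about the same. For the third comparison, going from B3LYP-D3(BJ)/def2-SVP to M06-2X/def2-TZVP//B3LYP-D3(BJ)/def2-SVP, in electronic energy in the gas phase, moves the barrier, counted from the reactant at its lowest located minimum, by 0.0 kcal/mol: the two values count as about the same.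

What remains is where the step leads, to the diene and carbon monoxide.

The step has a reaction energy of 2.0 kcal/mol between the minima at the two ends of the path, in electronic energy at ωB97M-V/def2-TZVP//B3LYP-D3(BJ)/def2-SVP in the gas phase.

It also carries a reaction energy of 4.3 kcal/mol between the minima at the two ends of the path, in electronic energy at B3LYP-D3(BJ)/def2-SVP in the gas phase.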